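Bonds to make and break in `C[N+:8](C)([O-:1])[CH2:5][C:4]#[C:6]c1ccc(F)cc1>>C[N:8](C)[O:1][C:6](c1ccc(F)cc1)=[C:4]=[CH2:5]`: C6-O1 is new, C5-N8 is gone. The step drawn here, read from left to right, is a [2,3] shift of propargylamine N-oxides to O-allenyl hydroxylamines.

Left side, `C[N+:8](C)([O-:1])[CH2:5][C:4]#[C:6]c1ccc(F)cc1`: a neutral molecule with two formal charges, plus on N8 and minus on O1. N8 carries two methyl groups, O1 and the methylene carbon C5, four substituents in all, and O1 has no other partner. C5 is joined to C4, and C4 is joined by a triple bond to C6, which bears a para-fluorophenyl ring. Read along the chain, O1, N8, C5, C4 and C6 are five atoms in a row, and the new bond joins the two ends of that row.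

Right side, `[CH2:5]=[C:4]=[C:6]([O:1][N:8](C)C)c1ccc(F)cc1`: this molecule carries no formal charges. N8 has three neighbours, the two methyl groups and O1. C6 holds O1, the aryl ring and C4, and it is the substituted end of a three-carbon allene chain. C6-C4 is a triple bond on the left and a double bond on the right. C4-C5 rises to a double bond. C5, with its two hydrogens, is the bare end of the allene, bonded to C4 alone.

Both levels are run on one set of geometries, from B3LYP-D3(BJ)/def2-SVP; electronic energies in the gas phase are used throughout; a reaction energy is the difference between the reactant and the product, each at its lowest located minimum. At B3LYP-D3(BJ)/def2-SVP this step's reaction energy is -19.2 kcal/mol; at B3LYP-D3(BJ)/def2-TZVP it is -13.0 kcal/mol, a shift of +6.2 kcal/mol. Among the 36 steps counted for this class, the shift has a median of +4.8 kcal/mol, eight of ten from +4.1 kcal/mol to +6.2 kcal/mol; among those counted, this step lies at the upper end of that span. With a further step of this class in hand, add 4.8 kcal/mol to its reaction energy at B3LYP-D3(BJ)/def2-SVP to estimate the one at B3LYP-D3(BJ)/def2-TZVP, with a margin of 1.4 kcal/mol, that span's farthest reach from its median; such a margin covers the move from one level to the other and says nothing of the error left at the second. For this step the rule yields -19.2 kcal/mol plus 4.8 kcal/mol, that is -14.4 kcal/mol; the value computed at B3LYP-D3(BJ)/def2-TZVP is -13.0 kcal/mol, 1.4 kcal/mol away, inside the margin; without the median shift the two values lie 6.2 kcal/mol apart.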